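Groups at the reacting atoms, straight off the drawing of `CC[C@@:9]1(CC(=O)OC)[CH2:6][C:4](=O)[O:2]1`: C9 carries an ethyl group and a side chain of one methylene ending in a methyl ester, C6 is a ring methylene with its two hydrogens, and C4 is a carbonyl carbon with its oxygen outside the ring. The other side of the arrow shows two molecules, `CC[C:9](CC(=O)OC)=[CH2:6]` and `O=[C:4]=[O:2]`. As drawn, from left to right, this step is a loss of carbon dioxide from a beta-lactone ([2+2] cycloreversion to an alkene).

The ring of the reactant has four atoms, one of them an oxygen. On the product side C6-C4 and C9-O2 are gone. These are opposite edges of the ring, so it comes apart into two units of two atoms each: C6 and C9 belong to the alkene, O2 and C4 to carbon dioxide. Neither of the drawn changes joins two atoms that were apart on the left. C6-C9 rises to a double bond, with C6 as the methylene end of the alkene. O2-C4 rises to a double bond as well, and C4, which already has its carbonyl oxygen, ends up with two double bonds. C9 is a stereocentre as drawn, with four different groups on it, and on the product side it is a flat alkene carbon with that stereocentre gone.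

The class is one in which one molecule becomes two; the two reaction energies told here are taken between the separate, relaxed molecules of the two sides, as the product side's energy less the reactant side's; the geometries, the harmonic frequencies and the energies all come from one level, B3LYP-D3(BJ)/def2-SVP in the gas phase. This step has an electronic reaction energy of -5.1 kcal/mol; with zero-point energy it stands at -7.6 kcal/mol: a correction of -2.5 kcal/mol. Zero-point energy is what vibrations hold even at absolute zero; one molecule ends as two, so some vibrations have turned into free motion, and the product side holds less zero-point energy. Taking every class together, over 8,144 computed steps in which one molecule becomes two, none larger than 24 non-hydrogen atoms, -3.8 kcal/mol is the median correction, and from -5.0 kcal/mol to -2.4 kcal/mol lie four in five; without a class to go by, the estimate is the electronic reaction energy less 3.8 kcal/mol, give or take 1.4 kcal/mol. The 172 steps counted for this class have their median correction at -2.6 kcal/mol, and four in five of the corrections lie between -3.2 kcal/mol and -2.3 kcal/mol; this step's own correction lies inside that range. To estimate the reaction energy with zero-point energy of a further step of this class, take 2.6 kcal/mol off its electronic reaction energy and allow 0.6 kcal/mol, that range's farthest reach from its median; what the margin covers is the correction's spread, not the error of a reaction energy. For this step the count of molecules alone leads to -8.9 kcal/mol, the calculation to -7.6 kcal/mol: a gap of 1.3 kcal/mol, inside the count's margin of 1.4 kcal/mol. By the class's median, -5.1 kcal/mol less 2.6 kcal/mol, the estimate for this step is -7.7 kcal/mol: a gap of 0.1 kcal/mol to the computed -7.6 kcal/mol, inside the class's margin of 0.6 kcal/mol; the nearer estimate is the class's.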